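Start with the ring of six atoms that the reacting atoms form at the saddle point of this step, and take the reaction as drawn: `C=C[C:8](=[O:1])[C:6](C)(C)[C:5](=O)[OH:9]>>C=C[C:8]([OH:1])=[C:6](C)C.O=[C:5]=[O:9]`. The bonds that change in this step: a hydrogen-oxygen bond forms, a carbon-carbon bond breaks, a hydrogen-oxygen bond breaks, a carbon-carbon single bond becomes a double bond, a carbon-oxygen single bond becomes a double bond and a carbon-oxygen double bond becomes a single bond; the members of its class, steps that start from one molecule, drawn from two public data sets and recomputed here, share this pattern. For the class it counts which bonds change and which of them share an atom, nothing else in the molecule; no member has more than 10 non-hydrogen atoms.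

Which six atoms make that ring at the saddle point? Going around it, they are H9, O9, C5, C6, C8 and O1. What do you have on the left of the arrow? One molecule, a keto acid. C5 is the carbon of the carboxylic acid group: it carries O9, which bears H9, and a second oxygen joined by a double bond. C5 is bonded to C6, and C6 carries two methyl groups and has no hydrogen. C6 is bonded in turn to C8, the ketone carbon, which has its double bond to O1 and carries a vinyl group.

Which bonds change? The O9-H9 bond breaks and the O1-H9 bond forms. C6-C5 breaks, and this is the bond that divides the molecule in two. C5-O9 rises to a double bond, C6-C8 rises to a double bond, and C8-O1 drops to a single bond.

What do you have on the right? Two molecules. One is carbon dioxide, with C5 doubly bonded to both its oxygens. The other is an enol: C6 bears its two methyl groups at one end of the new double bond, and C8 bears the vinyl group and the hydroxyl group at the other.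

The two barriers are taken from the minimum at the reactant end of the path; one level serves throughout, B3LYP-D3(BJ)/def2-SVP in the gas phase, for geometries and harmonic frequencies too; in this class one molecule passes through the saddle point. Vibrations keep half a quantum each even at absolute zero: the zero-point energy; its change on the way to the saddle point goes into the barrier. This step's barrier is 18.6 kcal/mol in electronic energy and 16.4 kcal/mol with zero-point energy: a correction of -2.2 kcal/mol. Among 31 steps of this class the correction runs from -4.4 kcal/mol to -2.2 kcal/mol in four cases of five, with -3.7 kcal/mol as its median; the step told here lies at the upper end of that range. On a further step of the class take 3.7 kcal/mol off the electronic barrier and keep a margin of 1.5 kcal/mol: that held in at least four of five counted steps. Applied here the rule yields 14.9 kcal/mol, the calculation 16.4 kcal/mol; that leaves 1.5 kcal/mol, which is inside the margin.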